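The bonds to make in `CC(C)(C)[C:4]([CH:1]=[CH2:9])=[CH2:5].FC(F)[CH:2]=[O:8]>>CC(C)(C)[C:4]1=[CH:1][CH2:9][C@@H:2](C(F)F)[O:8][CH2:5]1` are C9-C2 and C5-O8, and no bond has to be cut outright. The aldehyde's C2-O8 drops to a single bond. On the other partner, C9-C1 drops to a single bond, C4-C5 drops to a single bond, and C1-C4 rises to a double bond. The tert-butyl group stays on C4 and the difluoromethyl group stays on C2. The product carries a ring of six atoms, five carbons and one oxygen. The step drawn here, read from left to right, is a hetero-Diels-Alder reaction of a diene with a heterodienophile.

The saddle point and the minima on both sides were optimised at B3LYP-D3(BJ)/def2-SVP. At that saddle point the reacting atoms form a ring of six atoms, and the transition state is exo, with the difluoromethyl group as the reference group. Every other level below is a single point on those geometries. A barrier is always a barrier at some level, so I want the level beside the number. How high is the climb to this saddle point? How far does that number differ from level to level? What is the reaction energy at each level?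

Unless something else is named, an energy here is an electronic energy at B3LYP-D3(BJ)/def2-SVP in the gas phase and a barrier is counted from the separated molecules. Reaching the saddle point takes a barrier of 9.6 kcal/mol at B3LYP-D3(BJ)/def2-SVP in the gas phase, in electronic energy, above the separated molecules. The first single point gives a barrier of 16.8 kcal/mol at B3LYP/def2-SVP//B3LYP-D3(BJ)/def2-SVP in the gas phase, in electronic energy, above the separated molecules. With a change of functional, the next single point comes to a barrier of 7.9 kcal/mol at PBE0-D3(BJ)/def2-SVP//B3LYP-D3(BJ)/def2-SVP in the gas phase, in electronic energy, above the separated molecules. The final single point, with a change of basis set, has a barrier of 12.1 kcal/mol at PBE0-D3(BJ)/def2-TZVP//B3LYP-D3(BJ)/def2-SVP in the gas phase, in electronic energy, above the separated molecules.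

Now the whole step, from the two separate molecules to the ring. The optimised structures give a reaction energy of -37.9 kcal/mol at B3LYP-D3(BJ)/def2-SVP in the gas phase, in electronic energy, between the separate, relaxed molecules of the two sides. The first single point returns a reaction energy of -32.6 kcal/mol at B3LYP/def2-SVP//B3LYP-D3(BJ)/def2-SVP in the gas phase, in electronic energy, between the separate, relaxed molecules of the two sides. The next one has a reaction energy of -46.8 kcal/mol at PBE0-D3(BJ)/def2-SVP//B3LYP-D3(BJ)/def2-SVP in the gas phase, in electronic energy, between the separate, relaxed molecules of the two sides. The final one comes to a reaction energy of -40.7 kcal/mol at PBE0-D3(BJ)/def2-TZVP//B3LYP-D3(BJ)/def2-SVP in the gas phase, in electronic energy, between the separate, relaxed molecules of the two sides.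

Back to the barrier, and to the distance of each single point from the level of the geometry. In electronic energy in the gas phase, the change from B3LYP-D3(BJ)/def2-SVP to B3LYP/def2-SVP//B3LYP-D3(BJ)/def2-SVP raises the barrier, counted from the separated molecules, by 7.2 kcal/mol. For the next single point, in electronic energy in the gas phase, the change from B3LYP-D3(BJ)/def2-SVP to PBE0-D3(BJ)/def2-SVP//B3LYP-D3(BJ)/def2-SVP lowers the barrier, counted from the separated molecules, by 1.7 kcal/mol. For the final one, in electronic energy in the gas phase, the change from B3LYP-D3(BJ)/def2-SVP to PBE0-D3(BJ)/def2-TZVP//B3LYP-D3(BJ)/def2-SVP raises the barrier, counted from the separated molecules, by 2.5 kcal/mol.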